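In `C=CC[C@@H]1C[C@H:5]2[CH:3]=[C:4](C(=O)OC)[C@@H:2]1[O:8][C:7]2=O>>C=CC[C@@H]1C[CH:5]=[CH:3][C:4](C(=O)OC)=[CH:2]1.O=[C:7]=[O:8]`, the ester group sits on C4 and the ring carbon next to C2 carries the allyl group. C2 also carries O8, and C5 carries the carbonyl carbon C7. O8 and C7 are joined and bridge the carbon ring. C3 and C4 share the ring double bond. The carbon ring of the reactant has six members.

What must change? Two bonds break, C5-C7 and C2-O8. C3-C4 drops to a single bond, while C5-C3 and C4-C2 each rise to a double bond. O8-C7 rises to a double bond in the carbon dioxide that leaves. The step drawn here, read from left to right, is a retro-Diels-Alder loss of carbon dioxide from the bicyclic adduct of a 2-pyrone and an alkene.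

How hard should that be, from the structures alone? The forecaster pictured a pericyclic fragmentation. It reasoned that the bicyclic frame should hold the two polar breaking bonds ready. The ester group should stabilise the transition state through conjugation with the developing diene. The forecaster expected a barrier somewhat under that of a hydrocarbon counterpart.

And the energy of the whole step? The forecaster argued that carbon dioxide would form as a very stable small molecule. It expected the two strong carbon-oxygen double bonds to outweigh the lost single bonds. A conjugated diene bearing the ester should help too. The forecaster concluded that the products should lie moderately below the reactant.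

How high is the barrier itself? Barriers are counted from the reactant at its lowest located minimum; unless something else is named they are given in electronic energy, in the gas phase, at ωB97M-V/def2-TZVP//B3LYP-D3(BJ)/def2-SVP. The calculation finds a 39.1 kcal/mol barrier in electronic energy above the reactant at its lowest located minimum at ωB97M-V/def2-TZVP//B3LYP-D3(BJ)/def2-SVP in the gas phase. The blind forecast of 30.0 kcal/mol for the barrier in electronic energy above the reactant at its lowest located minimum at ωB97M-V/def2-TZVP//B3LYP-D3(BJ)/def2-SVP in the gas phase came out 9.1 kcal/mol too low.

What does that number become in other kinds of energy? Zero-point energy brings a 36.4 kcal/mol barrier in electronic energy with zero-point energy above the reactant at its lowest located minimum at ωB97M-V/def2-TZVP//B3LYP-D3(BJ)/def2-SVP in the gas phase. The enthalpy of activation is the heat content of the saddle point minus that of the reactant, with vibrational and thermal energy counted in at constant pressure. Enthalpy brings a 36.8 kcal/mol barrier in enthalpy above the reactant at its lowest located minimum at ωB97M-V/def2-TZVP//B3LYP-D3(BJ)/def2-SVP in the gas phase. Harmonic free energy yields a 36.1 kcal/mol barrier in free energy (harmonic, 1 atm) above the reactant at its lowest located minimum at ωB97M-V/def2-TZVP//B3LYP-D3(BJ)/def2-SVP in the gas phase. The other standard state yields a 36.1 kcal/mol barrier in free energy (harmonic, 1 M) above the reactant at its lowest located minimum at ωB97M-V/def2-TZVP//B3LYP-D3(BJ)/def2-SVP in the gas phase. Low modes after Grimme give a 36.0 kcal/mol barrier in free energy (low modes after Grimme, 1 atm) above the reactant at its lowest located minimum at ωB97M-V/def2-TZVP//B3LYP-D3(BJ)/def2-SVP in the gas phase. At the other standard state they give a 36.0 kcal/mol barrier in free energy (low modes after Grimme, 1 M) above the reactant at its lowest located minimum at ωB97M-V/def2-TZVP//B3LYP-D3(BJ)/def2-SVP in the gas phase.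

What do other levels make of the same geometries? The barrier in electronic energy above the reactant at its lowest located minimum in the gas phase, always with the saddle point and the minima on both sides as optimised at B3LYP-D3(BJ)/def2-SVP, comes to 32.5 kcal/mol at B3LYP-D3(BJ)/def2-SVP, 32.1 kcal/mol at B3LYP-D3(BJ)/6-31G(d), 41.2 kcal/mol at M06-2X/6-31G(d) and 39.1 kcal/mol at ωB97M-V/def2-TZVP. Set against B3LYP-D3(BJ)/def2-SVP, B3LYP-D3(BJ)/6-31G(d)//B3LYP-D3(BJ)/def2-SVP moves the barrier, counted from the reactant at its lowest located minimum, by 0.4 kcal/mol, which counts as about the same, both in electronic energy in the gas phase. Set against B3LYP-D3(BJ)/def2-SVP, M06-2X/6-31G(d)//B3LYP-D3(BJ)/def2-SVP raises the barrier, counted from the reactant at its lowest located minimum, by 8.7 kcal/mol, both in electronic energy in the gas phase.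

And a continuum medium around the saddle point? Going from the gas phase to a conductor-like polarizable continuum model of acetonitrile at B3LYP-D3(BJ)/def2-SVP, in electronic energy, moves the barrier, counted from the reactant at its lowest located minimum, by 0.8 kcal/mol, which counts as about the same, and going from the gas phase to the SMD (solvation model based on density) continuum model of acetonitrile at B3LYP-D3(BJ)/def2-SVP, in electronic energy, moves the barrier, counted from the reactant at its lowest located minimum, by 0.6 kcal/mol, which counts as about the same. Going from the gas phase to a conductor-like polarizable continuum model of toluene at B3LYP-D3(BJ)/def2-SVP, in electronic energy, moves the barrier, counted from the reactant at its lowest located minimum, by 0.4 kcal/mol, which counts as about the same, and going from the gas phase to the SMD (solvation model based on density) continuum model of toluene at B3LYP-D3(BJ)/def2-SVP, in electronic energy, moves the barrier, counted from the reactant at its lowest located minimum, by 0.2 kcal/mol, which counts as about the same.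

Where does the step lead? The path ends with a reaction energy in electronic energy between the minima at the two ends of the path at ωB97M-V/def2-TZVP//B3LYP-D3(BJ)/def2-SVP in the gas phase that comes to -4.6 kcal/mol. The same path shows a reaction energy in electronic energy between the minima at the two ends of the path at B3LYP-D3(BJ)/def2-SVP in the gas phase that comes to -7.3 kcal/mol. Next comes a reaction energy in electronic energy between the separate, relaxed molecules of the two sides at ωB97M-V/def2-TZVP//B3LYP-D3(BJ)/def2-SVP in the gas phase that comes to -0.4 kcal/mol. The blind forecast of -15.0 kcal/mol for the reaction energy in electronic energy between the separate, relaxed molecules of the two sides at ωB97M-V/def2-TZVP//B3LYP-D3(BJ)/def2-SVP in the gas phase came out 14.6 kcal/mol too low.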